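`COC[C:5](COC)=[CH:4][CH2:9][N:6]=[N+:2]=[N-:1]`

Two methoxymethyl groups sit on the alkene carbon C5 at one end of the chain, and the azide group sits on the methylene carbon C9 at the other: `COC[C:5](COC)=[CH:4][CH2:9][N:6]=[N+:2]=[N-:1]>>COC[C:5](COC)([CH:4]=[CH2:9])[N:1]=[N+:2]=[N-:6]`. The step drawn here, read from left to right, is a [3,3]-sigmatropic shift of an allylic azide (Winstein rearrangement).

The reactant is an open-chain allylic azide. C5 carries no hydrogen and is joined by a double bond to C4, which carries one hydrogen. C4 is joined to C9, and C9 holds the azide through N6. Along the azide the atoms run N6, N2, N1, with the formal positive charge on the central N2 and the formal negative charge on the terminal N1. In the step, the N1-C5 bond forms and the N6-C9 bond breaks. C4-C5 drops to a single bond, and C9-C4 rises to a double bond. The product carries the azide on C5 through N1, with N6 as the terminal nitrogen bearing the formal negative charge. C4 and C9 make up a vinyl group on C5, with C9 as its terminal methylene.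

Each barrier stands above the reactant at its lowest located minimum; the structures are the gas-phase ones throughout, and a solvent model is laid on them in single-point calculations; barriers are told in electronic energy, at B3LYP-D3(BJ)/def2-SVP. The barrier of this step is 24.3 kcal/mol in the gas phase, 22.5 kcal/mol in a conductor-like polarizable continuum model of acetonitrile, and the shift is -1.8 kcal/mol. Among the steps counted for the class, 140 in all, this change of medium moves the barrier by -1.7 kcal/mol in the median; -2.6 kcal/mol to -0.7 kcal/mol covers eight of ten steps; this step belongs to those counted and lies within that span. Should a further step of the class come up, the barrier in the gas phase less 1.7 kcal/mol serves as the estimate of the one in the conductor-like model of acetonitrile, plus or minus 1.0 kcal/mol, the farthest that the span runs from its median; the margin tells how well the one medium's barrier can stand in for the other's, nothing on the continuum model's accuracy; at 1.0 kcal/mol the margin is over half of the median's 1.7 kcal/mol: the rule says which way the barrier shifts rather than how far. On the present step 24.3 kcal/mol less 1.7 kcal/mol comes out at 22.6 kcal/mol, beside 22.5 kcal/mol computed in the conductor-like model of acetonitrile, a distance of 0.1 kcal/mol, inside the margin; had nothing been taken off, 1.8 kcal/mol would lie between the two.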